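Which bonds have to be made and which broken, and between which atoms? Read them off the reaction as drawn: `c1ccc([C:1]([CH:6]=[C:4]=[O:8])=[O:2])cc1.C[C:5](CF)=[O:9]>>C[C@@:5]1(CF)[O:2][C:1](c2ccccc2)=[CH:6][C:4](=[O:8])[O:9]1`. As drawn, from left to right, this step is a [4+2] cycloaddition of an alpha-oxoketene with a carbonyl compound to a 1,3-dioxin-4-one.

Two bonds have to be made: O2-C5 and C4-O9. None has to be broken outright; the remaining changes are shifts of double bonds. What are the two molecules? One is the alpha-oxoketene. Its chain starts at C1, which carries a phenyl group and O2 as a ketone oxygen. It runs on through C6, which carries one hydrogen, to C4, the ketene carbon, which ends in O8. The other molecule is a ketone: C5 carries O9 as its carbonyl oxygen, a methyl group and a fluoromethyl group.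

Where does each new bond land? O2, the ketone oxygen of the alpha-oxoketene, bonds to C5, the carbonyl carbon of its partner. O9, the oxygen on that carbon, bonds to C4, the ketene carbon. And the double bonds? O2-C1 drops to a single bond, and so does C5-O9. C6-C4 drops to a single bond as well, while C1-C6 rises to a double bond.

What is new in the product? It holds a six-membered ring of C5, O2, C1, C6, C4 and O9. C5 now bears two ring oxygens, the methyl group and the fluoromethyl group, and is a stereocentre as drawn. C1 bears the phenyl group on the new ring double bond, and C4 bears O8 as a carbonyl oxygen beside O9.

Electronic energies in the gas phase, barriers from the complex of the two partners; both levels on geometries from B3LYP-D3(BJ)/def2-SVP. The two molecules first bind to a complex that lies 3.9 kcal/mol below them at B3LYP/def2-SVP; from the separated molecules the saddle point stands at 3.9 kcal/mol: the barriers here count from the complex, where the climb starts. The depth of the complex is no sharp number here: in a double-zeta basis close partners borrow each other's basis functions, and that lowers both the complex and the transition state by a few kcal/mol against the separated molecules. From B3LYP/def2-SVP to B3LYP-D3(BJ)/def2-SVP this step's barrier goes from 7.8 kcal/mol to 6.4 kcal/mol: by -1.4 kcal/mol. Of its class 248 steps are computed alike: for them that move has a median of -0.7 kcal/mol, and eight of ten lie between -1.7 kcal/mol and +1.4 kcal/mol: this step lies inside that span. Add the class's median to a barrier at B3LYP/def2-SVP: in eight of ten or more of these steps the sum lay within 2.1 kcal/mol of the barrier at B3LYP-D3(BJ)/def2-SVP; on a next step of the class allow for as much. For this step the sum is 7.1 kcal/mol and the barrier at B3LYP-D3(BJ)/def2-SVP 6.4 kcal/mol: 0.7 kcal/mol apart, within the allowance; taken as it is, the barrier at B3LYP/def2-SVP misses that at B3LYP-D3(BJ)/def2-SVP by 1.4 kcal/mol; this step is itself among the 248 steps counted.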